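In `Cl[C:1]#[N+:9][O-:4].CC[CH:2]=[S:5]>>CC[C@H:2]1[O:4][N:9]=[C:1](Cl)[S:5]1`, a chlorine atom sits on C1 of the nitrile oxide, next to N9, while C2 of the thiocarbonyl molecule carries an ethyl group and one hydrogen. As drawn, from left to right, this step is a 1,3-dipolar cycloaddition of a nitrile oxide to a thiocarbonyl group. The left side holds two molecules: the nitrile oxide, with a triple bond C1-N9, a formal positive charge on N9 and a formal negative charge on O4, and propanethial, with a double bond S5-C2. The right side holds one molecule, a neutral five-membered ring of the atoms C1, S5, C2, O4 and N9. Two bonds form: C1-S5 joins the nitrile oxide carbon to the sulfur, and O4-C2 joins the nitrile oxide oxygen to the thiocarbonyl carbon. C1-N9 drops to a double bond, and S5-C2 drops to a single bond. No pair of atoms bonded on the left is parted on the right. In the product, C2 bears both ring heteroatoms O4 and S5 and is drawn as a stereocentre of one stated configuration. Both reaction energies are differences between the separate, relaxed molecules of the two sides, product side less reactant side; throughout this class two molecules become one; a single level serves throughout, B3LYP-D3(BJ)/def2-SVP in the gas phase, for geometries and harmonic frequencies too; each species counts as an ideal gas at 1 atm, 298.15 K. The electronic reaction energy of this step, -51.0 kcal/mol, becomes -33.4 kcal/mol in free energy: the correction amounts to +17.6 kcal/mol. The entropy term alone comes to +15.8 kcal/mol: the product is one molecule where two moved and turned freely, and that motion is now vibration; the remaining +1.8 kcal/mol of the correction comes from zero-point energy and thermal enthalpy. For the 22,021 computed steps of whatever class in which two molecules become one, the largest with 28 non-hydrogen atoms, around a median of +18.1 kcal/mol, four in five of the corrections lie from +16.1 kcal/mol to +19.7 kcal/mol; so a step of no known class is estimated by its electronic reaction energy plus 18.1 kcal/mol, with 2.0 kcal/mol as the margin. The margin is too narrow for some kinds of joining, though, whose correction is only about 15 kcal/mol. Counting this class alone, 71 steps give a median correction of +16.5 kcal/mol, four in five between +15.3 kcal/mol and +18.0 kcal/mol; the step told here stands inside that range. On a further step of the class the estimate of the reaction energy in free energy is its electronic reaction energy plus 16.5 kcal/mol, give or take 1.5 kcal/mol, as far as that range reaches from the median; both margins are on the correction between the two kinds of energy, neither on the level's own error. This step by the coarser rule: -32.9 kcal/mol, against -33.4 kcal/mol from the calculation, a gap of 0.5 kcal/mol, inside that rule's margin of 2.0 kcal/mol. The class's rule on this step: -51.0 kcal/mol plus 16.5 kcal/mol gives -34.5 kcal/mol, 1.1 kcal/mol from the computed -33.4 kcal/mol, inside the class's margin of 1.5 kcal/mol; of the two the rule by the count of molecules lands nearer. This step's electronic reaction energy is better taken from ωB97M-V/def2-TZVP, which on the same geometries gives -58.5 kcal/mol.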